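What does this amine oxide become, and what margin should I keep on the barrier of its step?

Look first at the drawing: `C[N@@+:9](CC#N)([CH2:8][C:4]#[CH:2])[O-:7]>>C[N:9](CC#N)[O:7][CH:2]=[C:4]=[CH2:8]`. As drawn, from left to right, this step is a [2,3] shift of propargylamine N-oxides to O-allenyl hydroxylamines.

On the left, N9 carries a formal positive charge and O7, bonded to it, a formal negative charge. N9 bears four different groups: O7, a methyl group, a cyanomethyl group and the methylene carbon C8. C8 is joined to C4, and C4 is triple-bonded to C2, the terminal carbon with one hydrogen. The cyano group sits on the cyanomethyl arm, away from the reacting atoms.

In this step the C2-O7 bond forms and C8-N9 breaks. C2-C4 drops to a double bond, and C4-C8 rises to a double bond. The product is neutral: O7 links N9 to C2, C2 bears O7 and one hydrogen, C4 is the centre of an allene, and C8 is its methylene end.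

In this class one molecule passes through the saddle point; its barriers here are measured from the reactant at its lowest located minimum, at B3LYP-D3(BJ)/def2-SVP, on that level's own geometries and harmonic frequencies, the gas ideal at 1 atm, 298.15 K. Three terms lead from the electronic barrier to the free energy of activation: zero-point energy, thermal enthalpy, and minus the temperature times the entropy, each as a change. On this step a correction of -1.5 kcal/mol links the electronic barrier, 13.8 kcal/mol, to the barrier in free energy, 12.3 kcal/mol. -1.8 kcal/mol is the median correction over 36 of the class's steps, and -2.1 kcal/mol to -0.8 kcal/mol holds four in five of them; the step told here lies inside that range. Take 1.8 kcal/mol off a further step's electronic barrier to estimate its barrier in free energy; of the class's counted steps at least four in five lay within the margin, 1.0 kcal/mol. The rule's answer for this step is 12.0 kcal/mol, the calculated barrier 12.3 kcal/mol; they part by 0.3 kcal/mol: inside the margin. On the same geometries the more reliable ωB97M-V/def2-TZVP gives this step an electronic barrier of 22.5 kcal/mol.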